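The forecaster had the structures, the list of bonds that change, the level and the medium to look at, and no number from the calculation at all. The drawn reaction is `[H]/N=[C:5](\C(=O)O)[CH2:1][CH3:6]>>[CH2:6]=[CH2:1].[H]/N=[CH:5]/C(=O)O`. In words: C5 is the imine carbon, and it carries the carboxylic acid group and an ethyl chain, C1 and then C6. H6 is one of the hydrogens on the terminal carbon C6. C5-H6 forms, C6-H6 breaks, C1-C5 breaks and C1-C6 rises to a double bond, so the chain leaves as ethylene and H6 ends up on C5. The reacting atoms C5, C1, C6 and H6 form a ring of four atoms.

The forecaster reasoned that a four-center elimination of this kind would be intrinsically costly. It thought the migrating hydrogen would lie off the line of the bonds being made and broken, and it expected poor orbital overlap in the ring. It also reasoned that the hydrogen would go to carbon and leave the nitrogen out of it. The forecaster expected a barrier of the order found for direct four-center loss of an alkene from an alkyl chain, lowered somewhat by the unsaturated carbon that would take the hydrogen. It also expected no strong thermodynamic pull toward the products.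

For the geometry, the forecaster reasoned that hydrogen transfer and bond cleavage must run in synchrony in a four-center ring, so C1-C5 should be stretched but unbroken at the top of the path. C6-H6 should be lengthened considerably, with H6 placed between C6 and C5. The forecaster judged the products to be unstable relative to the reactant and both bonds to be partway along, and it concluded that the transition state would be central.

Now the calculation. What follows is electronic energy at M06-2X/def2-TZVP on geometries from B3LYP-D3(BJ)/def2-SVP in the gas phase wherever nothing else is named, with each barrier counted from the minimum at the reactant end of the path. The two ends of the path are set apart by a 22.0 kcal/mol reaction energy in electronic energy between the minima at the two ends of the path at M06-2X/def2-TZVP//B3LYP-D3(BJ)/def2-SVP in the gas phase. The climb comes out as a barrier in electronic energy above the minimum at the reactant end of the path at M06-2X/def2-TZVP//B3LYP-D3(BJ)/def2-SVP in the gas phase that comes to 82.9 kcal/mol. The blind forecast of 72.0 kcal/mol for the barrier in electronic energy above the minimum at the reactant end of the path at M06-2X/def2-TZVP//B3LYP-D3(BJ)/def2-SVP in the gas phase was 10.9 kcal/mol too low.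

Geometry next, beginning with the bond that gives up H6. The optimised structures have C6-H6 at 1.10 Å at the reactant end of the path, then C6-H6 at 1.74 Å at the transition state. The forecast of 1.40 Å for C6-H6 was 0.34 Å too short.

The carbon-carbon bond that lets the chain go is the next one to check. Here the path has C1-C5 at 1.51 Å at the reactant end of the path, then C1-C5 at 1.64 Å at the transition state. The forecast of 2.15 Å for C1-C5 was 0.51 Å too long.

That leaves the new bond to H6. Its values along the path are C5-H6 at 1.19 Å and C5-H6 at 1.10 Å at the product end of the path.

Next, bonding and charge. Bond orders are Wiberg bond orders in the IAO basis and charges are IAO charges, at B3LYP-D3(BJ)/def2-SVP. The two bonds to H6 show a C5-H6 bond order of 0.71 at the transition state and a C6-H6 bond order of 0.19. The carbon skeleton shows a C1-C5 bond order of 0.79 and a C1-C6 bond order of 1.16. The terminal carbon has -0.38 e on C6 at the reactant end of the path, then -0.18 e on C6 at the transition state.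

The top of the path has a single imaginary frequency of 752i cm-1. Of the stretching of the three forming and breaking bonds in the imaginary mode, C6-H6 makes up 81%.

How far has each bond come? C5-H6 stands at 77% of its change in bond order at the transition state, and C6-H6 stands at 80% of its change in bond order. C1-C5 stands at 21% of its change in bond order. The guess that hydrogen transfer and C1-C5 cleavage would run in synchrony does not hold: the transfer is well ahead. On average the three forming and breaking bonds stand at 59% of their change in bond order. The blind forecast that the transition state would be central holds: this is a central transition state.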